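The propyl member: `CCC[C:8]1([C:9](=O)[N:1]=[N+:4]=[N-:3])CCC1>>CCC[C:8]1([N:1]=[C:9]=O)CCC1.[N:4]#[N:3]`. The 1,3-dioxolan-2-yl member: `O=[C:9]([N:1]=[N+:4]=[N-:3])[C:8]1(C2OCCO2)CCC1>>[N:3]#[N:4].O=[C:9]=[N:1][C:8]1(C2OCCO2)CCC1`.

The pair shown is made of two reactions of a single class: from left to right as drawn, a Curtius rearrangement each time.

The propyl member and the 1,3-dioxolan-2-yl member both start from an acyl azide on a four-membered carbon ring, and each has this one molecule on its left-hand side. There, the carbonyl carbon C9 is bonded to the ring carbon C8 and to N1, and N1, N4 and N3 form the azide chain. On each right-hand side stand two separate molecules: an isocyanate, with N1 on C8, and molecular nitrogen, made up of N4 and N3. The right-hand side has a bond that the left-hand side lacks: C8-N1 forms. Two bonds are gone: C8-C9 and N1-N4 break. C9-N1 rises to a double bond, and N4-N3, drawn double in the azide, is drawn triple in molecular nitrogen. One group is changed from one member to the other. The propyl member carries an open chain of three carbons, and the 1,3-dioxolan-2-yl member carries a five-membered ring with two oxygens, bonded through the carbon between them. On each side this group sits directly on C8, an atom whose bonds change, one atom away from C9 on the left-hand side and from N1 on the right-hand side.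

Lower means more negative or less positive, and a lower member is named only where the two differ by more than 1.0 kcal/mol; for both members the reaction energy is taken between the separate, relaxed molecules of the two sides, right-hand side less left-hand side; at neither level is a structure relaxed again: reactants and products stand as optimised at B3LYP-D3(BJ)/def2-SVP; neither the kind of energy nor the medium changes: each number is an electronic reaction energy in the gas phase.

The propyl member has a reaction energy of -54.4 kcal/mol at M06-2X/def2-TZVP, the 1,3-dioxolan-2-yl member one of -58.0 kcal/mol; the difference comes to 3.6 kcal/mol, and the lower value belongs to the 1,3-dioxolan-2-yl member.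

At ωB97M-V/def2-TZVP, -54.6 kcal/mol is computed as the reaction energy of the propyl member, -58.1 kcal/mol as that of the 1,3-dioxolan-2-yl member; the two differ by 3.5 kcal/mol, with the 1,3-dioxolan-2-yl member the lower.

On paper, the 1,3-dioxolan-2-yl member's reaction forwards and the propyl member's backwards add up to an exchange, whose energy is the 1,3-dioxolan-2-yl member's reaction energy less the propyl member's.

Putting ωB97M-V/def2-TZVP in place of M06-2X/def2-TZVP shifts the propyl member's reaction energy by -0.2 kcal/mol and the 1,3-dioxolan-2-yl member's by -0.1 kcal/mol: the difference goes from -3.6 kcal/mol to -3.5 kcal/mol, a change of 0.1 kcal/mol.

For 297 pairs from 203 reactions of the class, the median shift of a reaction energy is 0.2 kcal/mol in size, the median change of a difference 0.1 kcal/mol; eight in ten differences change by 0.3 kcal/mol or less; a lower member can be named at M06-2X/def2-TZVP in 143 pairs: at ωB97M-V/def2-TZVP the same member is lower in 138, the other in none, and the call is too close in 5; this pair is part of that count.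

If the pair is a new one of this class, estimate the difference at ωB97M-V/def2-TZVP by the one at M06-2X/def2-TZVP; eight times out of ten the two lie within 0.3 kcal/mol; the lower member stays the lower in 138 of 143 pairs that can be ranked; for a single reaction energy the median shift is 0.2 kcal/mol, two times the difference's 0.1 kcal/mol or more; the counts compare one setting with the other and give no verdict on either level.

This pair: a change of 0.1 kcal/mol in the difference, within the 0.3 kcal/mol that covers eight pairs in ten; at M06-2X/def2-TZVP as at ωB97M-V/def2-TZVP, the lower reaction energy belongs to the 1,3-dioxolan-2-yl member.

How often such an estimate holds was counted on some computed cases of the class; for further cases it may hold less often.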